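`COC[C@H:2]([C:1](C)=[O:7])[Si:5](C)(C)C`

Two bonds have to change hands before anything else can be said: Si5-O7 forms and Si5-C2 breaks. Along with them, as the structures are drawn, C2-C1 rises to a double bond and C1-O7 drops to a single bond. The whole step is `COC[C@H:2]([C:1](C)=[O:7])[Si:5](C)(C)C>>COC/[CH:2]=[C:1](\C)[O:7][Si:5](C)(C)C`. In the reactant `COC[C@H:2]([C:1](C)=[O:7])[Si:5](C)(C)C` the trimethylsilyl group sits on C2, the carbon next to the ketone carbon C1; in the product `COC/[CH:2]=[C:1](\C)[O:7][Si:5](C)(C)C` the same silicon atom is bound to O7, and C2 carries only its hydrogen, the methoxymethyl arm and the new double bond to C1. Silicon thus passes from carbon to oxygen within a single molecule.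

What has to be known now? The saddle point and the minima on both sides were optimised at B3LYP-D3(BJ)/def2-SVP in the gas phase, and each further level is a single point on those geometries. How high is the barrier at the geometry's own level? What does each of the other levels make of it? How many kilocalories separate each of them from the first?

An energy means nothing until its convention is fixed, and here barriers are counted from the reactant at its lowest located minimum; unless something else is named they are given in electronic energy, in the gas phase, at B3LYP-D3(BJ)/def2-SVP. With that settled, the step has a barrier in electronic energy above the reactant at its lowest located minimum at B3LYP-D3(BJ)/def2-SVP in the gas phase that comes to 33.7 kcal/mol. The sceptic then asks for a second opinion, and the single point supplies a barrier in electronic energy above the reactant at its lowest located minimum at M06-2X/6-31G(d)//B3LYP-D3(BJ)/def2-SVP in the gas phase that comes to 33.1 kcal/mol. A third level brings a barrier in electronic energy above the reactant at its lowest located minimum at ωB97M-V/def2-TZVP//B3LYP-D3(BJ)/def2-SVP in the gas phase that comes to 30.4 kcal/mol. The fourth delivers a barrier in electronic energy above the reactant at its lowest located minimum at ωB97X-D/6-311+G(d,p)//B3LYP-D3(BJ)/def2-SVP in the gas phase that comes to 35.7 kcal/mol.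

Does the product lie below the reactant at every one of these levels? At the geometry's own level the calculation finds a reaction energy of -6.4 kcal/mol in electronic energy between the separate, relaxed molecules of the two sides at B3LYP-D3(BJ)/def2-SVP in the gas phase. Next in line stands a reaction energy of -7.1 kcal/mol in electronic energy between the separate, relaxed molecules of the two sides at M06-2X/6-31G(d)//B3LYP-D3(BJ)/def2-SVP in the gas phase. Then comes a reaction energy of -8.2 kcal/mol in electronic energy between the separate, relaxed molecules of the two sides at ωB97M-V/def2-TZVP//B3LYP-D3(BJ)/def2-SVP in the gas phase. The remaining entry is a reaction energy of -3.2 kcal/mol in electronic energy between the separate, relaxed molecules of the two sides at ωB97X-D/6-311+G(d,p)//B3LYP-D3(BJ)/def2-SVP in the gas phase.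

What remains is the distance of each barrier from the starting value, in the same order of levels. Going from B3LYP-D3(BJ)/def2-SVP to M06-2X/6-31G(d)//B3LYP-D3(BJ)/def2-SVP, in electronic energy in the gas phase, moves the barrier, counted from the reactant at its lowest located minimum, by 0.6 kcal/mol, which counts as about the same. Going from B3LYP-D3(BJ)/def2-SVP to ωB97M-V/def2-TZVP//B3LYP-D3(BJ)/def2-SVP, in electronic energy in the gas phase, lowers the barrier, counted from the reactant at its lowest located minimum, by 3.3 kcal/mol. Going from B3LYP-D3(BJ)/def2-SVP to ωB97X-D/6-311+G(d,p)//B3LYP-D3(BJ)/def2-SVP, in electronic energy in the gas phase, raises the barrier, counted from the reactant at its lowest located minimum, by 2.0 kcal/mol.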